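Bonds to make and break in `C[C:6]1=[CH:7][CH:5]=[C:1](c2ccoc2)[CH2:12][CH2:3]1.Cl[C:10]#[CH:9]>>C[c:6]1[cH:7][cH:5][c:1](-c2ccoc2)[cH:12][cH:3]1.Cl[CH:10]=[CH2:9]`: H12-C9 and H3-C10 form, H12-C12 and C3-H3 break. The step drawn here, read from left to right, is a transfer of two hydrogens from a cyclohexadiene to an alkyne, drawn as one step. So C9 and C10, the two carbons of the triple bond, each take one hydrogen, H12 coming from C12 and H3 from C3. The ring that gives up the hydrogens carries a methyl group on C6 and a furan ring on C1. Its drawn double bonds are C6-C7 and C5-C1. As it becomes a benzene ring, C12-C3, C12-C1, C3-C6 and C7-C5 gain double-bond character, while C6-C7 and C5-C1 lose part of theirs. C9-C10 goes from triple to double as drawn.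

How high is the saddle point for all this? And how far does that height move when I change the kind of energy I quote? Note to self: every barrier below belongs to one and the same saddle point.

Here the level is ωB97M-V/def2-TZVP//B3LYP-D3(BJ)/def2-SVP in the gas phase, energies are told in electronic energy and a barrier is measured from the separated molecules, save where something else is named. The calculation starts me off with a 32.0 kcal/mol barrier at ωB97M-V/def2-TZVP//B3LYP-D3(BJ)/def2-SVP in the gas phase, in electronic energy, above the separated molecules. Zero-point energy comes in next, with a 29.1 kcal/mol barrier at ωB97M-V/def2-TZVP//B3LYP-D3(BJ)/def2-SVP in the gas phase, in electronic energy with zero-point energy, above the separated molecules. The enthalpy line has a 28.6 kcal/mol barrier at ωB97M-V/def2-TZVP//B3LYP-D3(BJ)/def2-SVP in the gas phase, in enthalpy, above the separated molecules. Moving on to free energy brings a 39.9 kcal/mol barrier at ωB97M-V/def2-TZVP//B3LYP-D3(BJ)/def2-SVP in the gas phase, in free energy (harmonic, 1 atm), above the separated molecules.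

Low modes after Grimme: each vibration's entropy lies between that of a harmonic oscillator and that of a free rotor, the softer the vibration the closer to the rotor, while zero-point energy and enthalpy stay harmonic. With that treatment I get a 40.6 kcal/mol barrier at ωB97M-V/def2-TZVP//B3LYP-D3(BJ)/def2-SVP in the gas phase, in free energy (low modes after Grimme, 1 atm), above the separated molecules.

The last switch is the standard state. For the harmonic case, the new reference brings a 38.0 kcal/mol barrier at ωB97M-V/def2-TZVP//B3LYP-D3(BJ)/def2-SVP in the gas phase, in free energy (harmonic, 1 M), above the separated molecules. For the Grimme case, it brings a 38.7 kcal/mol barrier at ωB97M-V/def2-TZVP//B3LYP-D3(BJ)/def2-SVP in the gas phase, in free energy (low modes after Grimme, 1 M), above the separated molecules.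

Where does the step lead? The geometry level shows a reaction energy of -58.6 kcal/mol at B3LYP-D3(BJ)/def2-SVP in the gas phase, in electronic energy, between the minima at the two ends of the path. The step shows a reaction energy of -55.3 kcal/mol at ωB97M-V/def2-TZVP//B3LYP-D3(BJ)/def2-SVP in the gas phase, in electronic energy, between the minima at the two ends of the path.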